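The first thought on seeing this step went to its two formal charges: `C(CCCCC[C@@H]([C@](OCC(F)(F)F)([O-:6])[NH+:7]1CCCC1)O)#CC#CC#CCCC.[nH:9]1[c:4](cccc1)=[O:10]>>C(C#CC#CCCCCC[C@H](O)[C@@](OCC(F)(F)F)([N:7]1CCCC1)[OH:6])#CCCC.[OH:10][c:4]1cccc[n:9]1`. O6 carries the negative charge and N7 the positive one, and both stand on the same carbon, which also bears the trifluoroethoxy group. N7 lies in a five-membered ring and holds H7. The long chain with its three triple bonds carries none of the changing bonds. The pyridone holds H9 on N9, and its O10 sits on C4. On the right of the arrow, the former H9 stands on O6, the former H7 stands on O10, and both charges are gone. The change drawn is a proton relay by way of 2-pyridone which converts a zwitterionic tetrahedral adduct into the neutral form. Two bonds form, O6-H9 and H7-O10, and two break, N7-H7 and N9-H9.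

The forecaster reasoned that in the gas phase only their contact with each other and with the pyridone would stabilise the charges. It reasoned that the oxygen anion should be a very strong base and that the ammonium proton should be quite acidic. The forecaster concluded that neutralising these adjacent charges should release a great deal of energy. The forecaster argued that such a driving force should keep the barrier low. The forecaster also assumed that the cyclic arrangement of the partners would be preorganised, and it judged the reactant minimum to be shallow. The forecaster expected the two proton transfers to be uneven. It expected H9 to be past the midpoint at the saddle point, because it thought the alkoxide the stronger base and the pyridone the better acid. The forecaster expected H7 to be roughly shared but closer to N7. It pictured a tight contact between H7 and O10 in this compact ring.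

The geometries and energies were obtained with OrbMol v2, which is a neural network potential. Barriers start from the minimum on the reactant side, in gas-phase electronic energy; in that minimum the molecules lie together as a single complex.

How high is the climb? The calculation puts it at a 5.0 kcal/mol barrier. The blind guess of 3.0 kcal/mol for the barrier ended up 2.0 kcal/mol too low. The energy balance of the step comes to a -0.2 kcal/mol reaction energy, from start to end of the path, where the products lie together as one complex. At this level, from complex to complex, the step releases less energy than the forecaster expected. Just one starting conformer and arrangement of the partners was followed.

Now the bonds themselves. In the reactant, H7 sits on N7 and H9 on N9, with an N7-H7 distance of 1.05 Å at the reactant end and an N9-H9 distance of 1.05 Å at the reactant end of the path. The Wiberg bond orders were computed with GFN2-xTB. At the transition state, the oxygen of the substrate and its new proton show O6-H9 of length 1.14 Å at the saddle point and an O6-H9 bond order of 0.52. The product has an O6-H9 length of 0.99 Å at the end of the path. On the ammonium side, the optimised structure has N7-H7 measuring 1.10 Å in the transition state and an N7-H7 bond order of 0.68. The ring of the pyridone contributes an O10-C4 bond order of 1.38, and its nitrogen shows an N9-H9 bond order of 0.34. For the bond that H9 leaves, the saddle point has N9-H9 at 1.37 Å at the transition state. The guess of 1.40 Å for N9-H9 lay 0.03 Å too long.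

One bond remains, the one that O10 makes to H7. In the product it comes out at an H7-O10 distance of 1.01 Å in the path's last minimum. The saddle point carries an H7-O10 bond order of 0.21 at the saddle point, with H7-O10 measuring 1.47 Å in the transition structure. The guess of 1.30 Å for H7-O10 proved 0.17 Å too short. The potential approximates ωB97M-V with def2-TZVPD. The energy of the saddle point was lowered by three tenths of a kcal/mol, a shift fitted to DFT on related steps. Zero-point energy is not part of the electronic energies, while a hydrogen moves in this step.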